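When someone quotes "the barrier" for joining this azide to this alkyne, which number do they mean, and how high is it?

Start with the drawing: `C=C[N:4]=[N+:7]=[N-:5].Fc1ccccc1[C:6]#[CH:9]>>C=C[n:4]1[n:7][n:5][c:6](-c2ccccc2F)[cH:9]1`. A vinyl group sits on N4. N5 is the terminal azide nitrogen and bears no substituent. On the alkyne, C9 carries a hydrogen and C6 carries the ortho-fluorophenyl ring. The new bonds are N4-C9 and N5-C6. The product holds a five-membered ring.

The step drawn here, read from left to right, is a 1,3-dipolar cycloaddition of an azide to an alkyne.

Before any calculation, a forecaster looked at these structures. The forecaster reasoned that the azide must bend and the alkyne must lose its linearity before much bonding sets in. It expected the conjugation of both partners to shave a little off the barrier. It thought the vinyl group would offset part of that by stabilising the azide. The forecaster expected a strongly exothermic step because two pi bonds would be traded for two sigma bonds and an aromatic ring gained.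

Now we need a convention. What follows is electronic energy at ωB97M-V/def2-TZVP on geometries from B3LYP-D3(BJ)/def2-SVP in the gas phase, with each barrier counted from the separated molecules, wherever nothing else is named.

The calculation places the saddle point at a barrier of 21.5 kcal/mol above the separated molecules, in electronic energy at ωB97M-V/def2-TZVP//B3LYP-D3(BJ)/def2-SVP in the gas phase. The blind forecast of 25.5 kcal/mol for the barrier in electronic energy above the separated molecules at ωB97M-V/def2-TZVP//B3LYP-D3(BJ)/def2-SVP in the gas phase proved 4.0 kcal/mol too high.

That is only the first kind of energy. Zero-point energy is the vibrational energy that a molecule keeps even in its lowest state. With that term included, the climb comes to a barrier of 22.0 kcal/mol above the separated molecules, in electronic energy with zero-point energy at ωB97M-V/def2-TZVP//B3LYP-D3(BJ)/def2-SVP in the gas phase. Enthalpy comes next, with a barrier of 21.8 kcal/mol above the separated molecules, in enthalpy at ωB97M-V/def2-TZVP//B3LYP-D3(BJ)/def2-SVP in the gas phase. The harmonic free energy brings a barrier of 33.2 kcal/mol above the separated molecules, in free energy (harmonic, 1 atm) at ωB97M-V/def2-TZVP//B3LYP-D3(BJ)/def2-SVP in the gas phase. Treating the low modes after Grimme brings a barrier of 34.8 kcal/mol above the separated molecules, in free energy (low modes after Grimme, 1 atm) at ωB97M-V/def2-TZVP//B3LYP-D3(BJ)/def2-SVP in the gas phase.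

The standard state comes last. The harmonic route then gives a barrier of 31.3 kcal/mol above the separated molecules, in free energy (harmonic, 1 M) at ωB97M-V/def2-TZVP//B3LYP-D3(BJ)/def2-SVP in the gas phase. The low-mode route gives a barrier of 32.9 kcal/mol above the separated molecules, in free energy (low modes after Grimme, 1 M) at ωB97M-V/def2-TZVP//B3LYP-D3(BJ)/def2-SVP in the gas phase.

Now keep the structures and change the level. One set of structures, the saddle point and the minima on both sides as optimised at B3LYP-D3(BJ)/def2-SVP, gives a barrier in electronic energy above the separated molecules in the gas phase of 15.5 kcal/mol at B3LYP-D3(BJ)/def2-SVP, 24.2 kcal/mol at M06-2X/def2-TZVP, 15.3 kcal/mol at PBE0-D3(BJ)/def2-SVP, 21.6 kcal/mol at ωB97X-D/6-311+G(d,p) and 21.5 kcal/mol at ωB97M-V/def2-TZVP. Step by step, from B3LYP-D3(BJ)/def2-SVP to M06-2X/def2-TZVP//B3LYP-D3(BJ)/def2-SVP the barrier, counted from the separated molecules, rises by 8.7 kcal/mol; both barriers are in electronic energy in the gas phase. Next, from B3LYP-D3(BJ)/def2-SVP to ωB97X-D/6-311+G(d,p)//B3LYP-D3(BJ)/def2-SVP the barrier, counted from the separated molecules, rises by 6.1 kcal/mol; both barriers are in electronic energy in the gas phase. Then, from B3LYP-D3(BJ)/def2-SVP to PBE0-D3(BJ)/def2-SVP//B3LYP-D3(BJ)/def2-SVP the barrier, counted from the separated molecules, moves by 0.2 kcal/mol: the two values count as about the same; both barriers are in electronic energy in the gas phase.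

What remains is where the step leads. The path ends with a -64.5 kcal/mol reaction energy between the minima at the two ends of the path, in electronic energy at B3LYP-D3(BJ)/def2-SVP in the gas phase. The step carries a -66.6 kcal/mol reaction energy between the minima at the two ends of the path, in electronic energy at ωB97M-V/def2-TZVP//B3LYP-D3(BJ)/def2-SVP in the gas phase. It also has a -75.0 kcal/mol reaction energy between the separate, relaxed molecules of the two sides, in electronic energy at ωB97M-V/def2-TZVP//B3LYP-D3(BJ)/def2-SVP in the gas phase. The blind forecast of -62.0 kcal/mol for the reaction energy in electronic energy between the separate, relaxed molecules of the two sides at ωB97M-V/def2-TZVP//B3LYP-D3(BJ)/def2-SVP in the gas phase proved 13.0 kcal/mol too high.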